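Which bonds have to be made and broken when this triazine meets this alkyne, `c1n[cH:7][n:5][n:1][cH:6]1.C1CC1[C:3]#[CH:8]>>c1n[cH:7][c:3](C2CC2)[cH:8][cH:6]1.[N:1]#[N:5]`?

As drawn, from left to right, this step is a Diels-Alder reaction of a triazine or pyridazine with an alkyne in which dinitrogen leaves in the same kinetic step. From the saddle point the path followed at this level leads down to the aromatic ring and dinitrogen and passes the bicyclic adduct's geometry without stopping at a minimum.

The bonds to be made are C6-C8 and C7-C3, both between carbons; the bonds to be broken are C6-N1 and N5-C7, both between carbon and nitrogen. Take the triazine: it is a six-membered ring of three carbons and three nitrogens, and N1 and N5 are its adjacent pair of nitrogens. C6 is bonded to N1 and C7 to N5, and each of these two carbons bears one hydrogen. The other ring neighbour of C7 is the third ring nitrogen, and the other ring neighbour of C6 is an unlabelled ring carbon. The alkyne has its triple bond between C3 and C8; C3 bears a cyclopropyl group, a three-membered carbon ring, and C8 bears one hydrogen. N1 and N5 leave the ring as dinitrogen, joined by a triple bond. The product ring is a pyridine, whose one nitrogen is that third nitrogen of the triazine, and its atoms run from there through C7, C3, C8 and C6 to the unlabelled carbon.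

As its zero a barrier has the separated molecules; a solvent model enters by single points alone, on the geometries optimised in the gas phase; the level is B3LYP-D3(BJ)/def2-SVP throughout, and the kind of energy is electronic. This step's barrier stands at 20.5 kcal/mol in a conductor-like polarizable continuum model of acetonitrile and at 21.9 kcal/mol in the SMD (solvation model based on density) continuum model of acetonitrile, a shift of +1.4 kcal/mol with the change of model. Across the 208 steps counted in this class, the median shift of the barrier is +0.9 kcal/mol; eight of ten lie between +0.4 kcal/mol and +1.4 kcal/mol; this step is one of the counted; it lies at the upper edge of that span. When a further step of the class is taken up, the class's rule gives that step's barrier in the SMD model of acetonitrile as the one in the conductor-like model of acetonitrile plus 0.9 kcal/mol, the margin being 0.5 kcal/mol, the farthest that the span runs from its median; such a margin leaves each model's own error aside; at 0.5 kcal/mol the margin is over half of the median's 0.9 kcal/mol: the rule says which way the barrier shifts rather than how far. Worked through for this step, 20.5 kcal/mol plus 0.9 kcal/mol equals 21.4 kcal/mol; the barrier computed in the SMD model of acetonitrile is 21.9 kcal/mol, a distance of 0.5 kcal/mol, inside the margin; without the 0.9 kcal/mol of the rule the gap is 1.4 kcal/mol.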